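In `COC(=O)C[N+:7](=[CH2:6])[O-:1].FC(F)C[C:5]#[CH:8]>>COC(=O)C[N:7]1[CH2:6][C:5](CC(F)F)=[CH:8][O:1]1`, two bonds have to be made: C6-C5, between the methylene carbon of the nitrone and the substituted carbon of the alkyne, and O1-C8, between the nitrone oxygen and the terminal carbon of the alkyne. The nitrone is the molecule with the ester group. Its nitrogen, N7, carries a formal positive charge and three neighbours: C6 through a double bond, the negatively charged O1 through a single bond, and a methylene group that leads to the methyl ester. The other molecule is a terminal alkyne. Its carbon C8 bears the one alkyne hydrogen, and C5 bears a methylene group attached to a carbon with two fluorine atoms and one hydrogen. As the new bonds form, C6-N7 drops to a single bond and C5-C8 drops to a double bond. The product contains a new ring of five atoms. In it, N7 and O1 carry no formal charge, C6 links N7 to C5, C5 keeps its fluorinated side chain on the new double bond, and C8 bears O1 and its hydrogen.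

39 reactions that we have computed ourselves make up a card (the numbers of one class's reactions, counted together) of this reaction's class: each is, as drawn, a 1,3-dipolar cycloaddition of a nitrone to an alkyne; all of them pair a nitrone with a terminal alkyne; where a reaction has more than one path, the card counts the one that bonds the substituted carbon of the alkyne to the carbon end of the dipole. Electronic energies throughout, at ωB97M-V/def2-TZVP//B3LYP-D3(BJ)/def2-SVP in the gas phase; barriers are measured from the separated molecules. 11.8 kcal/mol is the card's median barrier, and 9.1 kcal/mol to 13.7 kcal/mol holds eight of ten of its barriers. On its own members, one left out at a time, the card's estimate errs by 1.8 kcal/mol on the mean and stays within two kcal/mol for 62% of them. The other members' median gives this reaction 11.8 kcal/mol. The barrier that the calculation finds for this reaction is 10.9 kcal/mol. This barrier lies inside the span in which eight of ten of the card's barriers lie. The estimate came out 0.9 kcal/mol too high, a miss smaller than the card's mean error of 1.8 kcal/mol. At the saddle point, C6-C5 measures 2.16 Å to 2.26 Å in eight of ten of the card's reactions, 2.22 Å by the card's estimate and 2.23 Å in the calculation; O1-C8 measures 1.98 Å to 2.12 Å in eight of ten of the card's reactions, 2.07 Å by the card's estimate and 2.11 Å in the calculation.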